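In the step `CC(=O)[CH:1]=[N+:9]=[N-:3].CC(C)[C:4]#[C:6]C>>CC(=O)[C@@H:1]1[N:9]=[N:3][C:4](C(C)C)=[C:6]1C`, C1 bears an acetyl group and one hydrogen, N9 stands between C1 and the terminal nitrogen N3, C4 bears an isopropyl group, and C6 bears a methyl group. The step drawn here, read from left to right, is a 1,3-dipolar cycloaddition of a diazo compound to an alkyne. Two bonds form, C1-C6 and N3-C4, while C1-N9 drops to a single bond and C4-C6 drops from a triple to a double bond. The product ring holds five atoms: C1, N9, N3, C4 and C6. The transition state treated here has the acetyl carbonyl group s-trans to the reacting C1-N9 double bond, and its reacting atoms form a ring of five atoms.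

The forecaster reasoned that the acetyl group on C1 would draw electron density from the dipole. It reasoned that the diazo carbon would then be less reactive toward an alkyne carrying only alkyl groups. The forecaster argued that this mismatch would make the barrier higher than for a bare diazoalkane with a simple alkyne. The forecaster judged that the isopropyl and methyl groups would get in the way at both new bonds. The forecaster reasoned that two pi bonds traded for two sigma bonds would make the step strongly downhill, and it expected the substituents to hold the release back.

The first question is how high the climb comes out. Energies are given in electronic energy at ωB97M-V/def2-TZVP//B3LYP-D3(BJ)/def2-SVP in the gas phase and a barrier is counted from the separated molecules, unless something else is named. For this saddle point the calculation gives a 19.7 kcal/mol barrier at ωB97M-V/def2-TZVP//B3LYP-D3(BJ)/def2-SVP in the gas phase, in electronic energy, above the separated molecules. The blind forecast of 23.0 kcal/mol for the barrier in electronic energy above the separated molecules at ωB97M-V/def2-TZVP//B3LYP-D3(BJ)/def2-SVP in the gas phase proved 3.3 kcal/mol too high.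

That figure is a bare electronic energy, and other kinds of energy can stand in its place. Zero-point energy is the vibrational energy that a molecule keeps even at absolute zero. With that term in place, the calculation arrives at a 20.8 kcal/mol barrier at ωB97M-V/def2-TZVP//B3LYP-D3(BJ)/def2-SVP in the gas phase, in electronic energy with zero-point energy, above the separated molecules. The barrier, counted from the separated molecules, rises by 1.1 kcal/mol when electronic energy with zero-point energy takes the place of electronic energy at B3LYP-D3(BJ)/def2-SVP in the gas phase. Enthalpy brings a 20.2 kcal/mol barrier at ωB97M-V/def2-TZVP//B3LYP-D3(BJ)/def2-SVP in the gas phase, in enthalpy, above the separated molecules. The barrier, counted from the separated molecules, moves by 0.5 kcal/mol when enthalpy takes the place of electronic energy at B3LYP-D3(BJ)/def2-SVP in the gas phase: the two values count as about the same. The step to free energy gives a 34.7 kcal/mol barrier at ωB97M-V/def2-TZVP//B3LYP-D3(BJ)/def2-SVP in the gas phase, in free energy (harmonic, 1 atm), above the separated molecules. The barrier, counted from the separated molecules, rises by 15.0 kcal/mol when free energy (harmonic, 1 atm) takes the place of electronic energy at B3LYP-D3(BJ)/def2-SVP in the gas phase. The treatment of the low modes then leads to a 34.9 kcal/mol barrier at ωB97M-V/def2-TZVP//B3LYP-D3(BJ)/def2-SVP in the gas phase, in free energy (low modes after Grimme, 1 atm), above the separated molecules. The standard state comes next, with a 32.8 kcal/mol barrier at ωB97M-V/def2-TZVP//B3LYP-D3(BJ)/def2-SVP in the gas phase, in free energy (harmonic, 1 M), above the separated molecules. Both choices at once give a 33.0 kcal/mol barrier at ωB97M-V/def2-TZVP//B3LYP-D3(BJ)/def2-SVP in the gas phase, in free energy (low modes after Grimme, 1 M), above the separated molecules.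

The level of theory is a separate matter, and the structures can stay as they are while it changes. On the geometries optimised at B3LYP-D3(BJ)/def2-SVP, the saddle point's and those of the minima on both sides, the barrier in electronic energy above the separated molecules in the gas phase comes to 15.5 kcal/mol at B3LYP-D3(BJ)/def2-SVP, 22.8 kcal/mol at B3LYP/6-31G(d), 18.8 kcal/mol at B3LYP-D3(BJ)/def2-TZVP, 22.5 kcal/mol at ωB97X-D/def2-TZVP and 19.7 kcal/mol at ωB97M-V/def2-TZVP. Taken singly, in electronic energy in the gas phase, the change from B3LYP-D3(BJ)/def2-SVP to B3LYP-D3(BJ)/def2-TZVP//B3LYP-D3(BJ)/def2-SVP raises the barrier, counted from the separated molecules, by 3.3 kcal/mol. Likewise, in electronic energy in the gas phase, the change from B3LYP-D3(BJ)/def2-SVP to ωB97X-D/def2-TZVP//B3LYP-D3(BJ)/def2-SVP raises the barrier, counted from the separated molecules, by 7.0 kcal/mol. The older combination behaves in the same manner: in electronic energy in the gas phase, the change from B3LYP-D3(BJ)/def2-SVP to B3LYP/6-31G(d)//B3LYP-D3(BJ)/def2-SVP raises the barrier, counted from the separated molecules, by 7.3 kcal/mol.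

What remains is where the step leads. The path ends in a -37.8 kcal/mol reaction energy at B3LYP-D3(BJ)/def2-SVP in the gas phase, in electronic energy, between the minima at the two ends of the path. The calculation also reports a -41.9 kcal/mol reaction energy at ωB97M-V/def2-TZVP//B3LYP-D3(BJ)/def2-SVP in the gas phase, in electronic energy, between the minima at the two ends of the path. Its counterpart is a -49.2 kcal/mol reaction energy at ωB97M-V/def2-TZVP//B3LYP-D3(BJ)/def2-SVP in the gas phase, in electronic energy, between the separate, relaxed molecules of the two sides. The blind forecast of -45.0 kcal/mol for the reaction energy in electronic energy between the separate, relaxed molecules of the two sides at ωB97M-V/def2-TZVP//B3LYP-D3(BJ)/def2-SVP in the gas phase proved 4.2 kcal/mol too high.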